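`N#Cc1cccc([C@H:2]([CH:1]=[CH2:5])[O:6][C:9]#[N:8])c1`

Notes on the cyanate shift. C2 is the benzylic carbon: it carries one hydrogen, the aryl ring with its cyano group in the meta position, the vinyl group C1-C5, and the oxygen O6. O6 is bonded on to C9, and C9 has a triple bond to N8, so the group on C2 is a cyanate group.

The labelled step is `N#Cc1cccc([C@H:2]([CH:1]=[CH2:5])[O:6][C:9]#[N:8])c1>>N#Cc1cccc(/[CH:2]=[CH:1]\[CH2:5][N:8]=[C:9]=[O:6])c1`.

Walk through it atom by atom. On the left, N8 is terminal and bonded to C9 alone; on the right it also carries C5. C5 starts as a terminal methylene, double-bonded to C1, and ends as a methylene between C1 and N8. O6 starts with two single bonds, to C2 and C9, and ends bonded to C9 alone. C2 is a stereocentre on the left and an alkene carbon on the right.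

So N8-C5 forms and O6-C2 breaks: one bond forms and one breaks. C2-C1 rises to a double bond, and C1-C5 drops to a single bond. C9-O6 rises to a double bond, and N8-C9 drops from a triple to a double bond. The product is an isocyanate, with the aryl ring on C2 and the methylene C5 on C1 drawn cis across the alkene. At the saddle point the reacting atoms C2, C1, C5, N8, C9 and O6 form a ring of six atoms.

How high is the barrier to that saddle point?

No structure was relaxed in a solvent: each number there rests on single points at the gas-phase geometries and is set against the gas phase; energies are electronic, at B3LYP-D3(BJ)/def2-SVP, the barrier counted from the minimum at the reactant end of the path; 0.5 kcal/mol or less counts as about the same.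

The calculation gives the rearrangement a barrier of 11.0 kcal/mol in the gas phase.

The conductor-like model lowers the barrier by 1.7 kcal/mol in acetonitrile and lowers it by 0.9 kcal/mol in toluene.

C9 stays bonded to both O6 and N8 on each side of the arrow.

SMD lowers the barrier by 2.3 kcal/mol in acetonitrile and lowers it by 1.3 kcal/mol in toluene.

The cyano group on the aryl ring bears no label.

For acetonitrile SMD leaves the barrier 0.6 kcal/mol below the conductor-like model's, the larger of the two gaps between the models.

Charges are IAO charges.

The labelled atoms are C2, C1 and C5 of the allyl unit and O6, C9 and N8 of the cyanate group, and the bonds that change at them are N8-C5, O6-C2, C9-O6, C2-C1, N8-C9 and C1-C5.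

The labelled atoms bear 0.13 e more charge, whatever its sign, at the transition state than at the reactant end of the path.

Take 100 steps computed alike whose labelled atoms bear over 0.10 e more charge, signs aside, at the transition state: acetonitrile in the conductor-like model lowers the barrier in 64 of them, leaves it about the same in 21 and raises it in 15; this step is among the 64 with the lower barrier; in SMD acetonitrile lowers this step's barrier.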